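`COC(OC)c1ccc(-[c:2]2[n:1][s:7][c:8](=O)[o:6]2)s1`

Start with the groups on the reacting atoms, as drawn. C2 carries a thiophene ring through a carbon-carbon bond, and apart from that it is bonded to N1 and O6. C8 carries an exocyclic oxygen through a double bond, and apart from that it is bonded to S7 and O6. N1, S7 and O6 carry no substituent. The whole reaction, with its labels: `COC(OC)c1ccc(-[c:2]2[n:1][s:7][c:8](=O)[o:6]2)s1>>COC(OC)c1ccc([C:2]#[N+:1][S-:7])s1.O=[C:8]=[O:6]`. As drawn, from left to right, this step is a loss of carbon dioxide from a 1,3,4-oxathiazol-2-one to a nitrile sulfide.

The reactant is one molecule made of two rings joined by a single bond. One ring is the thiophene. Both carbons next to its sulfur are substituted: one bears the other ring, and the second bears a dimethoxymethyl group, a carbon with one hydrogen and two methoxy groups. That group has no labelled atom, and none of its bonds changes. The other ring is five-membered and holds two carbons, one nitrogen, one sulfur and one oxygen.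

Going round that ring from C2, the order is N1, S7, C8, O6, and back to C2. Two bonds break: C2-O6 and S7-C8. Both are ring bonds, and no new sigma bond forms anywhere. The cuts divide the ring into two fragments: C2, N1 and S7 on one side, C8 and O6 with the exocyclic oxygen on the other. N1 and S7 stay bonded to each other.

In the nitrile sulfide, C2-N1 is a triple bond, N1 bears a formal positive charge, and S7 is a terminal atom with a formal negative charge. C2 keeps the thiophene ring. C8-O6 rises to a double bond, and C8 now bears two doubly bonded oxygens as carbon dioxide.

Electronic energies in the gas phase, barriers from the reactant at its lowest located minimum; both levels on geometries from B3LYP-D3(BJ)/def2-SVP. The barrier of this step: 33.6 kcal/mol at B3LYP/def2-SVP; 33.4 kcal/mol at B3LYP-D3(BJ)/def2-SVP; the move, -0.2 kcal/mol. That move has a median of -0.2 kcal/mol in its class (170 steps computed alike) and runs from -0.4 kcal/mol to -0.1 kcal/mol in eight of ten: this step lies inside that span. A small median move, -0.2 kcal/mol: what counts on a next step of this class computed alike is the allowance, 0.2 kcal/mol around the barrier at B3LYP/def2-SVP with the median added: it held in eight of ten or more of these steps. For this step too the sum came within the allowance: 33.4 kcal/mol, 0.0 kcal/mol from its barrier at B3LYP-D3(BJ)/def2-SVP; taken as it is, the barrier at B3LYP/def2-SVP misses that at B3LYP-D3(BJ)/def2-SVP by 0.2 kcal/mol; this step is itself among the 170 steps counted. This step's barrier is better taken from ωB97M-V/def2-TZVP, which on the same geometries gives 41.5 kcal/mol.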